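`O=[c:4]1[o:5][n:1][c:6](-[c:9]2ccc(C(F)(F)F)o2)[o:3]1>>O=[C:4]=[O:5].FC(F)(F)c1cc[c:9]([N:1]=[C:6]=[O:3])o1`

`O=[c:4]1[o:5][n:1][c:6](-[c:9]2ccc(Cl)o2)[o:3]1>>O=[C:4]=[O:5].Clc1cc[c:9]([N:1]=[C:6]=[O:3])o1`

The pair shown is made of two reactions of a single class: each time, from left to right as drawn, a loss of carbon dioxide from a dioxazolone to an isocyanate (the Lossen type).

The trifluoromethyl member and the chloro member share one reacting core. On the left-hand side of each stands a single molecule: a five-membered ring of C4, O5, N1, C6 and O3, with a carbonyl oxygen on C4 and a furan ring attached at C6 through its carbon C9. On the right-hand side stand two molecules: carbon dioxide, built from C4, O5 and the carbonyl oxygen, and a furan that carries the isocyanate chain of N1, C6 and O3 on C9.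

The new bond on the right-hand side is C9-N1. Three bonds of the left-hand side are gone: C9-C6, N1-O5 and C4-O3. C6-O3 rises to a double bond, and O5-C4 rises to a double bond.

The one group that is changed is the substituent on the furan ring: a trifluoromethyl group in the trifluoromethyl member, a chlorine atom in the chloro member. On both sides of each reaction it sits on the furan carbon across the ring oxygen from C9. That carbon and C9 are both bonded to the ring oxygen. The group stands neither on an atom whose bonds change nor next to one; it is further off, with its own ring carbon and the ring oxygen between it and C9.

Structures are not part of the comparison: reactants and products are those of B3LYP-D3(BJ)/def2-SVP, and so are the harmonic frequencies; what is compared throughout is the reaction energy at B3LYP-D3(BJ)/def2-SVP in the gas phase; two reaction energies within 1.0 kcal/mol of each other are too close to call; otherwise the more negative one is named as the lower; right-hand side less left-hand side, taken between the separate, relaxed molecules of the two sides: that is either member's reaction energy; each free energy is that of ideal gases at 1 atm and 298.15 K; two product molecules have more free motion than the one reactant had, and only the free energy counts that gain of entropy.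

In electronic energy, -45.2 kcal/mol is computed as the reaction energy of the trifluoromethyl member, -43.2 kcal/mol as that of the chloro member: the trifluoromethyl member is lower in reaction energy by 2.0 kcal/mol.

The reaction energies in free energy are -59.1 kcal/mol (the trifluoromethyl member) and -57.2 kcal/mol (the chloro member), so that the trifluoromethyl member lies 1.9 kcal/mol lower.

The difference, the chloro member's reaction energy less the trifluoromethyl member's, is itself a reaction energy: that of a formal exchange, the chloro member's reaction run forwards and the trifluoromethyl member's run backwards.

On going from electronic energy to free energy the reaction energy of the trifluoromethyl member shifts by -13.9 kcal/mol, the one of the chloro member by -14.0 kcal/mol; with its sign, the difference is +2.0 kcal/mol before and +1.9 kcal/mol after the change, 0.1 kcal/mol apart.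

The count for this class covers 269 pairs built from 190 reactions: 0.3 kcal/mol is the median size of a difference's change, 14.1 kcal/mol that of a reaction energy's shift; in eight pairs out of ten the change is 0.6 kcal/mol or less; a lower member can be named in electronic energy in 104 pairs: in free energy the same member is lower in 93, the other in none, and the call is too close in 11; the pairs counted for the class include this pair.

For one more pair from the class, take the difference in free energy to be its value in electronic energy: within 0.6 kcal/mol of that value eight times out of ten; the ranking is kept in 93 of 104 ranked pairs; one reaction energy alone shifts by 14.1 kcal/mol in the median, at least double the 0.3 kcal/mol of a difference; whether the harmonic treatment is right in itself, these counts do not say.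

Held against that rule, this pair's difference changes by 0.1 kcal/mol, within the rule's 0.6 kcal/mol; and the trifluoromethyl member keeps the lower reaction energy from electronic energy to free energy.

How often such an estimate holds was counted on some computed cases of the class; for further cases it may hold less often.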